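Question: for the step `[H]/[N:6]=[CH:8]/[C:5](=[O:1])[NH:7]C>>C[NH:7][NH:6][CH:8]=[C:5]=[O:1]`, how high is the barrier at each of the levels applied to the same set of optimised structures?

Answer. The bonds come first. N7-N6 forms, joining the amide nitrogen to the imine nitrogen. N7-C5 breaks, which frees the methylamino group from the carbonyl carbon. In the drawn structures C5-C8 rises to a double bond, and C8-N6 drops to a single bond. The reactant `[H]/[N:6]=[CH:8]/[C:5](=[O:1])[NH:7]C` therefore passes its methylamino group from C5 across to N6, and the product `C[NH:7][NH:6][CH:8]=[C:5]=[O:1]` carries a hydrazine unit on C8 and a ketene end made of C8, C5 and O1. At the saddle point four of the five labelled atoms form a ring, namely N7, C5, C8 and N6. O1 stands outside that ring, attached to C5.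

The saddle point and the minima on both sides of it were optimised at B3LYP-D3(BJ)/def2-SVP in the gas phase. Every other level named below is a single point on those structures. Two things are open. What does the climb from the reactant minimum to this four-membered arrangement cost? By how much does that cost differ when another level evaluates the same structures?

A convention for the energies is needed here: what follows is electronic energy at B3LYP-D3(BJ)/def2-SVP in the gas phase wherever nothing else is named, with each barrier counted from the minimum at the reactant end of the path. For the migration of the methylamino group the geometry's own level yields a barrier of 91.7 kcal/mol in electronic energy above the minimum at the reactant end of the path at B3LYP-D3(BJ)/def2-SVP in the gas phase. With the dispersion term left away, the single points return a barrier of 92.2 kcal/mol in electronic energy above the minimum at the reactant end of the path at B3LYP/def2-SVP//B3LYP-D3(BJ)/def2-SVP in the gas phase. The third level in the series assigns the step a barrier of 95.3 kcal/mol in electronic energy above the minimum at the reactant end of the path at M06-2X/def2-TZVP//B3LYP-D3(BJ)/def2-SVP in the gas phase.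

The reaction energies are taken in the same order of levels. The geometry's own level has a 57.8 kcal/mol reaction energy in electronic energy between the minima at the two ends of the path at B3LYP-D3(BJ)/def2-SVP in the gas phase. Next stands a 57.5 kcal/mol reaction energy in electronic energy between the minima at the two ends of the path at B3LYP/def2-SVP//B3LYP-D3(BJ)/def2-SVP in the gas phase. The last entry is a 56.6 kcal/mol reaction energy in electronic energy between the minima at the two ends of the path at M06-2X/def2-TZVP//B3LYP-D3(BJ)/def2-SVP in the gas phase.

Now the shifts against the geometry's own level. In electronic energy in the gas phase, the change from B3LYP-D3(BJ)/def2-SVP to B3LYP/def2-SVP//B3LYP-D3(BJ)/def2-SVP moves the barrier, counted from the minimum at the reactant end of the path, by 0.5 kcal/mol, which counts as about the same. In electronic energy in the gas phase, the change from B3LYP-D3(BJ)/def2-SVP to M06-2X/def2-TZVP//B3LYP-D3(BJ)/def2-SVP raises the barrier, counted from the minimum at the reactant end of the path, by 3.6 kcal/mol.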